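Which groups sit on the reacting atoms of `COC[C@@H]1C[C@@H:3]2[N:4]=[N:6][C@@:1]1(C)[N:8]=[N:5]2>>COC[C@@H]1C[CH:3]=[N:4][N:6]=[C:1]1C.[N:5]#[N:8]`? C1 carries a methyl group, C3 carries a single hydrogen, and the ring carbon next to C1 bears the methoxymethyl group.

Which bonds change? C1-N8 and N5-C3 break, and N5 and N8 leave as dinitrogen. C1-N6 and C3-N4 rise to double bonds, N4-N6 drops to a single bond, and N8-N5 rises to a triple bond. As drawn, from left to right, this step is a retro-Diels-Alder loss of dinitrogen from the bicyclic adduct of an azine and an alkene.

What should this cost, and what should it release? The forecaster reasoned that the new nitrogen-nitrogen triple bond would carry the energy balance. It reasoned that relief of lone-pair repulsion in the compact bicycle would add to it. The forecaster thought that two weak carbon-nitrogen single bonds would be traded for the extra pi bonds of dinitrogen and for a conjugated azine. It expected a strongly downhill reaction. The forecaster pictured the two breaking bonds as aligned, with the triple bond and the azine developing synchronously. It expected a low barrier.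

How high is the climb? Unless something else is named, an energy here is an electronic energy at ωB97M-V/def2-TZVP on geometries from B3LYP-D3(BJ)/def2-SVP in the gas phase, and a barrier is counted from the reactant at its lowest located minimum. The step needs a barrier of 13.8 kcal/mol in electronic energy above the reactant at its lowest located minimum at ωB97M-V/def2-TZVP//B3LYP-D3(BJ)/def2-SVP in the gas phase. The blind forecast of 12.0 kcal/mol for the barrier in electronic energy above the reactant at its lowest located minimum at ωB97M-V/def2-TZVP//B3LYP-D3(BJ)/def2-SVP in the gas phase was 1.8 kcal/mol too low, which counts as a hit.

Does the starting point of the count matter? A second count gives a barrier of 12.5 kcal/mol in electronic energy above the minimum at the reactant end of the path at ωB97M-V/def2-TZVP//B3LYP-D3(BJ)/def2-SVP in the gas phase.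

What do other levels make of the same geometries? With the saddle point and the minima on both sides kept as optimised at B3LYP-D3(BJ)/def2-SVP, the barrier in electronic energy above the reactant at its lowest located minimum in the gas phase comes to 10.4 kcal/mol at B3LYP-D3(BJ)/def2-SVP, 12.6 kcal/mol at M06-2X/6-311+G(d,p), 14.0 kcal/mol at PBE0-D3(BJ)/def2-SVP, 13.8 kcal/mol at ωB97X-D/def2-TZVP and 13.8 kcal/mol at ωB97M-V/def2-TZVP.

Each of the next three comparisons starts from the level of the geometries. Going from B3LYP-D3(BJ)/def2-SVP to M06-2X/6-311+G(d,p)//B3LYP-D3(BJ)/def2-SVP, in electronic energy in the gas phase, raises the barrier, counted from the reactant at its lowest located minimum, by 2.2 kcal/mol. Next, going from B3LYP-D3(BJ)/def2-SVP to PBE0-D3(BJ)/def2-SVP//B3LYP-D3(BJ)/def2-SVP, in electronic energy in the gas phase, raises the barrier, counted from the reactant at its lowest located minimum, by 3.5 kcal/mol. The third comparison is this: going from B3LYP-D3(BJ)/def2-SVP to ωB97X-D/def2-TZVP//B3LYP-D3(BJ)/def2-SVP, in electronic energy in the gas phase, raises the barrier, counted from the reactant at its lowest located minimum, by 3.3 kcal/mol.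

What does a surrounding medium do? Two solvents come in here, each with two continuum models. Going from the gas phase to a conductor-like polarizable continuum model of acetonitrile at B3LYP-D3(BJ)/def2-SVP, in electronic energy, moves the barrier, counted from the reactant at its lowest located minimum, by 0.6 kcal/mol, which counts as about the same, and going from the gas phase to the SMD (solvation model based on density) continuum model of acetonitrile at B3LYP-D3(BJ)/def2-SVP, in electronic energy, moves the barrier, counted from the reactant at its lowest located minimum, by 0.1 kcal/mol, which counts as about the same. Next, going from the gas phase to a conductor-like polarizable continuum model of toluene at B3LYP-D3(BJ)/def2-SVP, in electronic energy, moves the barrier, counted from the reactant at its lowest located minimum, by 0.2 kcal/mol, which counts as about the same, and going from the gas phase to the SMD (solvation model based on density) continuum model of toluene at B3LYP-D3(BJ)/def2-SVP, in electronic energy, moves the barrier, counted from the reactant at its lowest located minimum, by 0.2 kcal/mol, which counts as about the same.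

Where does the step lead? The path ends with a reaction energy of -37.7 kcal/mol in electronic energy between the minima at the two ends of the path at ωB97M-V/def2-TZVP//B3LYP-D3(BJ)/def2-SVP in the gas phase. Beside it stands a reaction energy of -35.6 kcal/mol in electronic energy between the minima at the two ends of the path at B3LYP-D3(BJ)/def2-SVP in the gas phase. A further count gives a reaction energy of -36.0 kcal/mol in electronic energy between the separate, relaxed molecules of the two sides at ωB97M-V/def2-TZVP//B3LYP-D3(BJ)/def2-SVP in the gas phase. The blind forecast of -55.0 kcal/mol for the reaction energy in electronic energy between the separate, relaxed molecules of the two sides at ωB97M-V/def2-TZVP//B3LYP-D3(BJ)/def2-SVP in the gas phase was 19.0 kcal/mol too low.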